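A sceptic starts with what is drawn: `C=CC[N+:4](=[CH2:5])[O-:1].COC(OC)[CH:6]=[CH2:2]>>C=CC[N:4]1[CH2:5][C@H:6](C(OC)OC)[CH2:2][O:1]1`. In the left partner, N4 carries the positive charge, an allyl group, O1 with the negative charge, and a double bond to the methylene end C5. In the right partner, C6 bears the dimethoxymethyl group and is double-bonded to C2, a bare methylene end. Which bonds must change? C5-C6 and O1-C2 are the new bonds, C5-N4 drops to a single bond, and C6-C2 drops to a single bond. The ring closes through N4, C5, C6, C2 and O1, and the allyl group stays on N4. The step drawn here, read from left to right, is a 1,3-dipolar cycloaddition of a nitrone to an alkene. The saddle point treated here has a ring of five reacting atoms and is exo, with dimethoxymethyl as the reference group.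

How high is the barrier, and what exactly does that number count? The terms have to be fixed ahead of any value: energies are given in electronic energy at ωB97M-V/def2-TZVP//B3LYP-D3(BJ)/def2-SVP in the gas phase and a barrier is counted from the separated molecules, unless something else is named. On those terms, the saddle point has a barrier that comes to 10.7 kcal/mol in electronic energy above the separated molecules at ωB97M-V/def2-TZVP//B3LYP-D3(BJ)/def2-SVP in the gas phase.

Is that the one number to quote? The partners also form a complex, a minimum at the reactant end of the path and a starting point of its own. From there, the same saddle point has a barrier that comes to 18.0 kcal/mol in electronic energy above the complex of the two partners at ωB97M-V/def2-TZVP//B3LYP-D3(BJ)/def2-SVP in the gas phase.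

How far apart do the two starting points lie for the method that supplied the structures? That method begins with a barrier that comes to 5.5 kcal/mol in electronic energy above the separated molecules at B3LYP-D3(BJ)/def2-SVP in the gas phase. Counted from the complex of the two partners the barrier in electronic energy at B3LYP-D3(BJ)/def2-SVP in the gas phase is 10.7 kcal/mol higher than counted from the separated molecules. The depth of the complex is no sharp number here: in a double-zeta basis close partners borrow each other's basis functions, and that lowers both the complex and the transition state by a few kcal/mol against the separated molecules.

What happens to the height when the structures stay and the method alone is exchanged? Keeping the structures of the saddle point and of the minima on both sides as B3LYP-D3(BJ)/def2-SVP gave them, the barrier in electronic energy above the separated molecules in the gas phase is 5.5 kcal/mol at B3LYP-D3(BJ)/def2-SVP, 9.5 kcal/mol at M06-2X/6-311+G(d,p), 11.3 kcal/mol at M06-2X/def2-TZVP, 4.2 kcal/mol at PBE0-D3(BJ)/def2-SVP and 10.7 kcal/mol at ωB97M-V/def2-TZVP. Each shift deserves a separate look, with the method of the structures as the reference. To begin with, in electronic energy in the gas phase, the change from B3LYP-D3(BJ)/def2-SVP to M06-2X/6-311+G(d,p)//B3LYP-D3(BJ)/def2-SVP raises the barrier, counted from the separated molecules, by 4.0 kcal/mol. Next, in electronic energy in the gas phase, the change from B3LYP-D3(BJ)/def2-SVP to M06-2X/def2-TZVP//B3LYP-D3(BJ)/def2-SVP raises the barrier, counted from the separated molecules, by 5.8 kcal/mol. Finally, in electronic energy in the gas phase, the change from B3LYP-D3(BJ)/def2-SVP to PBE0-D3(BJ)/def2-SVP//B3LYP-D3(BJ)/def2-SVP lowers the barrier, counted from the separated molecules, by 1.3 kcal/mol.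

One question remains: where does the step lead, once the ring stands as `C=CCN1C[C@H](C(OC)OC)CO1`? The step comes with a -30.8 kcal/mol reaction energy in electronic energy between the minima at the two ends of the path at ωB97M-V/def2-TZVP//B3LYP-D3(BJ)/def2-SVP in the gas phase. The reference method gives a -24.2 kcal/mol reaction energy in electronic energy between the minima at the two ends of the path at B3LYP-D3(BJ)/def2-SVP in the gas phase.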